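A: Take the structures as drawn: `c1(OCc2ccccc2)ccc(C(=O)N[C@H:2]2CN3CCC2CC3)cc1.C1(=O)c2ccccc2C(=O)[N:6]1[O:1]>>C(=O)(N[C:2]1C2CCN(C1)CC2)c1ccc(cc1)OCc1ccccc1.c1cccc2C(=O)[N:6](C(=O)c12)[OH:1]`.

B: What can be read off them?

A: The substrate carries H2 on C2, the ring carbon that also bears the amide nitrogen. In the phthalimide oxyl, O1 sits on N6. The C2-H2 bond breaks and the H2-O1 bond forms.

B: And the class of the step?

A: The reaction is a hydrogen atom transfer to the phthalimide N-oxyl radical.

B: What did the blind forecast make of these structures?

A: The forecaster had the drawings, the changing bonds, the method and what was asked, and no number. The forecaster reasoned that the attached amide nitrogen and tertiary substitution would weaken the C2-H2 bond. It expected only moderate help from that nitrogen, since its lone pair should be partly delocalised into the carbonyl group.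

B: Would the cage matter?

A: The forecaster thought the rigid cage would limit how far C2 can flatten. It reasoned that the bicycle should tolerate modest planarisation.

B: And the bond that forms?

A: The forecaster judged the new oxygen-hydrogen bond to be relatively weak, so it expected a step roughly thermoneutral or slightly uphill. The electron-poor oxyl radical should gain from polar character at the transition state.

B: Where would that place the transition state?

A: A slightly uphill step should give a slightly late transition state, with H2 somewhat past the centre. The forecaster expected the breaking bond to be stretched beyond the forming bond. It judged these points together to fix a barrier.

B: Now the calculation.

A: Gas-phase electronic energy is meant, measured from the complex of the two partners. Behind both energies and geometries stands the neural network potential OrbMol v2. The potential imitates ωB97M-V with def2-TZVPD. The electronic energies were corrected by a small network taught on like steps at the potential's target DFT level.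

B: How do the two sides of the step compare?

A: This step has a reaction energy that comes to 9.6 kcal/mol between the two end minima, with the products still together as one complex. At this level and between these minima, the step is further uphill than the forecaster expected.

B: How high is the climb?

A: The computation returns a 19.4 kcal/mol barrier. The blind guess of 14.0 kcal/mol for the barrier lay 5.4 kcal/mol too low. The barrier is counted from a single conformer and arrangement of the partners, and a lower one may exist.

B: What about the oxyl's own N6-O1 bond?

A: The three structures have N6-O1 of length 1.25 Å at the reactant end, N6-O1 measuring 1.32 Å at the transition state and N6-O1 measuring 1.36 Å at the path's product end.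

B: Then the bond that forms.

A: The product has H2-O1 measuring 0.99 Å at the path's end, and the saddle point has an H2-O1 separation of 1.27 Å in the transition structure. The guess of 1.19 Å for H2-O1 was 0.08 Å too short.

B: And the bond that breaks?

A: The substrate has C2-H2 measuring 1.09 Å in the path's first minimum, and the saddle point shows a C2-H2 separation of 1.28 Å at the saddle. The forecast of 1.31 Å for C2-H2 was 0.03 Å too long. Zero-point energy is not part of the electronic energies, and a hydrogen moves in this step.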